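The heavy atoms of the bonds to be made and broken stand labelled in `CC(C)(C)[NH2+:5][BH3-:6].C[N:8]=[CH2:2]>>CC(C)(C)[NH:5][BH2:6].C[NH:8][CH3:2]`: H5-N8 and H6-C2 are new on the product side, and H5-N5 and B6-H6 are gone. As drawn, from left to right, this step is a transfer of two hydrogens from an amine borane to an imine. On the reactant side stands the amine borane `[BH3-:6][NH2+:5]C(C)(C)C`, drawn with a formal positive charge on N5 and a formal negative charge on B6. N5 carries a tert-butyl group and two hydrogens, H5 among them, and B6 carries three hydrogens, H6 among them. Its partner is the imine `[CH2:2]=[N:8]C`, in which N8 bears a methyl group and C2 is a methylene end. C2-N8 drops to a single bond. On the product side stands `[BH2:6][NH:5]C(C)(C)C`, drawn uncharged, with one hydrogen on N5 and two on B6. Beside it stands dimethylamine, `C[NH:8][CH3:2]`, in which N8 carries two methyl groups and one hydrogen. The geometries come from B3LYP-D3(BJ)/def2-SVP and stay the same at both levels; by reaction energy is meant the difference between the separate, relaxed molecules of the two sides; the energies are electronic, in the gas phase. For this step the calculation gives a reaction energy of -28.7 kcal/mol at B3LYP-D3(BJ)/def2-SVP and of -27.6 kcal/mol at B3LYP-D3(BJ)/def2-TZVP, a shift of +1.1 kcal/mol. Among the 127 steps counted for this class, the shift has a median of +1.1 kcal/mol, eight of ten from +0.5 kcal/mol to +1.8 kcal/mol; this step, one of those counted, lies inside that span. For a further step of this class, add 1.1 kcal/mol to the value at B3LYP-D3(BJ)/def2-SVP, and the result estimates its reaction energy at B3LYP-D3(BJ)/def2-TZVP, with a margin of 0.7 kcal/mol, as far as that span reaches from the median; it is the shift's spread that the margin measures: how near either level comes to the true value is another matter. Worked on this step, -28.7 kcal/mol plus 1.1 kcal/mol makes -27.6 kcal/mol: the value at B3LYP-D3(BJ)/def2-TZVP, to the tenth.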